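Which bonds have to be made and broken in `CC(=O)/[CH:8]=[CH:7]/[CH2:3][O:5][C:1](C)=[CH2:2]>>CC(=O)[C@H:8]([CH2:2][C:1](C)=[O:5])[CH:7]=[CH2:3]`?

The bond C2-C8 has to be made, and the bond O5-C3 has to be broken. As drawn, from left to right, this step is a Claisen-type [3,3]-sigmatropic rearrangement of an allyl vinyl or allyl aryl ether, sulfide or amine.

Let us take the left side slowly. The reactant `[CH2:2]=[C:1](C)[O:5][CH2:3]/[CH:7]=[CH:8]/C(C)=O` is an open-chain ether with O5 as its bridge. On one side, O5 is joined to C1, which carries a methyl group and a double bond to the methylene end C2. On the other side, O5 is joined to the methylene carbon C3, and C3 is joined to C7. C7 carries one hydrogen and a double bond to C8, and C8 carries one hydrogen and an acetyl group. That double bond is drawn trans.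

Now the right side. The product `[CH2:3]=[CH:7][C@@H:8]([CH2:2][C:1](C)=[O:5])C(C)=O` is an open-chain diketone. O5 is a carbonyl oxygen on C1: C1-O5 rises to a double bond, and C2-C1 drops to a single bond. At the other end of the old ether, C3-C7 rises to a double bond, with C3 as its methylene end, and C7-C8 drops to a single bond. C8 carries four different groups, namely its hydrogen, the acetyl group, C7 and C2, and the product is drawn with one configuration at C8.

Electronic energies in the gas phase are used throughout; the geometries come from B3LYP-D3(BJ)/def2-SVP and stay the same at both levels; by reaction energy is meant the difference between the reactant and the product, each at its lowest located minimum. This step's reaction energy reads -17.3 kcal/mol at M06-2X/def2-TZVP and -20.2 kcal/mol at ωB97M-V/def2-TZVP; that is a shift of -2.9 kcal/mol. For this class (2,197 counted steps), the shift has a median of -2.6 kcal/mol, eight of ten from -3.4 kcal/mol to -1.4 kcal/mol; this step, one of those counted, lies inside that span. For a further step of this class, the estimate of the reaction energy at ωB97M-V/def2-TZVP is the value at M06-2X/def2-TZVP less 2.6 kcal/mol, usually to within 1.2 kcal/mol, that span's farthest reach from its median; that margin is on the change of level alone. On this step: -17.3 kcal/mol less 2.6 kcal/mol gives -19.9 kcal/mol; the calculation at ωB97M-V/def2-TZVP has -20.2 kcal/mol, a gap of 0.3 kcal/mol, inside the margin.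

How often such an estimate holds was counted on some computed cases of the class; for further cases it may hold less often.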